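Groups around the reacting atoms in `COC[CH2:2][S:5][S@:6](C(C)(C)C)=[O:4]>>COC[CH:2]=[S:5].CC(C)(C)[S:6][OH:4]`: C2 carries a methoxymethyl group, a second hydrogen beside H2, and S5; S6 carries a tert-butyl group, O4 as a sulfinyl oxygen, and S5. The step drawn here, read from left to right, is a syn elimination of a thiosulfinate over five centres, giving a thiocarbonyl compound and a sulfenic acid. The left side is one neutral molecule, with S5 as the divalent sulfur between C2 and S6 and a drawn configuration at S6. H2 passes from C2 to O4: the H2-O4 bond forms and the H2-C2 bond breaks. The S5-S6 bond breaks as well, and the one molecule becomes two. C2-S5 rises to a double bond, and S6-O4 drops to a single bond. On the right, `COC[CH:2]=[S:5]` is a thioaldehyde: C2 holds one hydrogen, the methoxymethyl group and S5. The sulfenic acid `CC(C)(C)[S:6][OH:4]` has S6 bonded to the tert-butyl carbon and O4, and O4 bonded to the former H2. S6 has two neighbours there, and the drawing shows no configuration at it. At the saddle point H2, C2, S5, S6 and O4 form a ring of five atoms. The zero of every barrier is the reactant at its lowest located minimum; barriers are told in electronic energy, at B3LYP-D3(BJ)/def2-SVP; the structures are the gas-phase ones throughout, and a solvent model is laid on them in single-point calculations. The barrier of this step is 20.1 kcal/mol in a conductor-like polarizable continuum model of acetonitrile, 19.5 kcal/mol in the SMD (solvation model based on density) continuum model of acetonitrile: the change of model shifts the barrier by -0.6 kcal/mol. With 89 steps of this class counted, the median of the shifts is -0.5 kcal/mol, and -0.7 kcal/mol to -0.3 kcal/mol is the span of eight in ten; this step is one of the counted; it lies within that span. As for a further step of this class, its barrier in the conductor-like model of acetonitrile less 0.5 kcal/mol stands for the one in the SMD model of acetonitrile; the margin that goes with the estimate is 0.2 kcal/mol (so far does the span reach from its median); the margin takes up the spread of the shift: how near a continuum model comes to a real solvent is another matter. Taking this step as the case, 20.1 kcal/mol less 0.5 kcal/mol is 19.6 kcal/mol; the barrier computed in the SMD model of acetonitrile is 19.5 kcal/mol, a distance of 0.1 kcal/mol, inside the margin; had nothing been taken off, 0.6 kcal/mol would lie between the two. Oxidised sulfur needs a larger basis than def2-SVP. On the same geometries the more reliable ωB97M-V/def2-TZVP puts this step's gas-phase barrier 10.9 kcal/mol higher than B3LYP-D3(BJ)/def2-SVP does.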